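As drawn, the groups around the reacting atoms can be read from `Oc1cc(O)c2C(=O)[C@H](CCc2c1Cl)CCc1c(O)c([c:9]c(c1OC)OC[CH:7]=[CH2:1])NC=O>>c1([c:9]2[C@H:7](COc2c(OC)c(CC[C@H]2CCc3c(c(cc(c3C2=O)O)O)Cl)c1O)[CH2:1])NC=O`. The ring carbon C9 carries no hydrogen and bears the unpaired electron; one of its ring neighbours carries the formamide group and the other carries the allyl ether oxygen. That oxygen is linked through a methylene group to C7, the inner alkene carbon, and C1 is the methylene end of the double bond.

As drawn, the step is a five-membered ring closure by an aryl radical onto an allyl group.

C7-C9 forms, and C1-C7 becomes a single bond, which leaves the unpaired electron on C1.

From the structures one would expect a very reactive radical, because its electron should sit in an orbital of high s character. The forecaster argued that the ether oxygen would hold the allyl group next to the radical site. The forecaster expected a less than ideal angle of attack on the alkene and a real barrier. Trading a pi bond for a strong carbon-carbon sigma bond should be strongly exothermic, so the transition state should be early with a long forming bond. The ring constraint should compress that bond slightly compared with intermolecular additions of aryl radicals.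

The optimised reactant has a C1-C7 length of 1.32 Å at the path's start. The saddle point shows C7-C9 at 2.36 Å in the transition state, beside C1-C7 of length 1.34 Å in the transition state. As for the forming bond, the guess of 2.32 Å for C7-C9 turned out 0.04 Å too short. The product has C7-C9 measuring 1.52 Å in the path's last minimum, beside C1-C7 measuring 1.48 Å at the product end of the path.

OrbMol v2 (a neural network potential) yielded both geometries and energies.

Energies are gas-phase electronic energy, measured from the minimum at the start of the path.

For the closure, the calculation gives a barrier that comes to 2.1 kcal/mol. The path began from one initial conformer.

The blind forecast of 5.5 kcal/mol for the barrier came out 3.4 kcal/mol too high.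

Closing the ring comes with a reaction energy that comes to -34.3 kcal/mol from the first minimum to the last. The potential imitates ωB97M-V/def2-TZVPD.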